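Question: for the addition of `[CH2:4]=[CH:5]C(=O)OC` to `[CH:3]1=[CH:7]C2([CH:6]=[CH:2]1)CC2`, which bonds change, and what barrier does each level of theory assign to the one saddle point?

Two bonds have to be made: C7-C4 forms and C6-C5 forms. No bond of either drawn molecule is broken outright. In the five-membered ring of the spiro compound, C7-C3 drops to a single bond, C2-C6 drops to a single bond, and C3-C2 rises to a double bond. In the acrylate, C4-C5 drops to a single bond. C4 is the methylene end and C5 carries the ester group. The labelled equation is `C1CC12[CH:7]=[CH:3][CH:2]=[CH:6]2.COC(=O)[CH:5]=[CH2:4]>>COC(=O)[C@@H:5]1[C@H:6]2C3(CC3)[C@H:7]([CH:3]=[CH:2]2)[CH2:4]1`, and the product `COC(=O)[C@H:5]1[CH2:4][C@H:7]2[CH:3]=[CH:2][C@@H:6]1C21CC1` keeps the three-membered ring untouched at the carbon that bridges C6 and C7.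

At the saddle point the reacting atoms C7, C3, C2, C6, C5 and C4 form a ring of six atoms; the arrangement is endo, and the acrylate is s-cis. The saddle point and the minima on both sides were optimised at B3LYP-D3(BJ)/def2-SVP in the gas phase, and every other level named below is a single point on those geometries.

How high is the barrier at the level of the geometries, and how does the number differ at the other levels? On convention, what follows is electronic energy at B3LYP-D3(BJ)/def2-SVP in the gas phase wherever nothing else is named, with each barrier counted from the separated molecules. The optimisation level yields a barrier in electronic energy above the separated molecules at B3LYP-D3(BJ)/def2-SVP in the gas phase that comes to 8.6 kcal/mol. The product side comes with a reaction energy of -24.7 kcal/mol in electronic energy between the separate, relaxed molecules of the two sides at B3LYP-D3(BJ)/def2-SVP in the gas phase.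

Now the other levels, one name after another. With the basis set of the geometries kept, the next entry is a barrier in electronic energy above the separated molecules at PBE0-D3(BJ)/def2-SVP//B3LYP-D3(BJ)/def2-SVP in the gas phase that comes to 5.7 kcal/mol. As for the shift, set against B3LYP-D3(BJ)/def2-SVP, PBE0-D3(BJ)/def2-SVP//B3LYP-D3(BJ)/def2-SVP lowers the barrier, counted from the separated molecules, by 2.9 kcal/mol, both in electronic energy in the gas phase. The triple-zeta single point of the same name has a barrier in electronic energy above the separated molecules at PBE0-D3(BJ)/def2-TZVP//B3LYP-D3(BJ)/def2-SVP in the gas phase that comes to 8.9 kcal/mol. Here, set against B3LYP-D3(BJ)/def2-SVP, PBE0-D3(BJ)/def2-TZVP//B3LYP-D3(BJ)/def2-SVP moves the barrier, counted from the separated molecules, by 0.3 kcal/mol, which counts as about the same, both in electronic energy in the gas phase. The reaction energies of these two entries are a reaction energy of -35.1 kcal/mol in electronic energy between the separate, relaxed molecules of the two sides at PBE0-D3(BJ)/def2-SVP//B3LYP-D3(BJ)/def2-SVP in the gas phase and a reaction energy of -29.1 kcal/mol in electronic energy between the separate, relaxed molecules of the two sides at PBE0-D3(BJ)/def2-TZVP//B3LYP-D3(BJ)/def2-SVP in the gas phase.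

What does the range-separated pair assign? One finds a barrier in electronic energy above the separated molecules at ωB97X-D/def2-SVP//B3LYP-D3(BJ)/def2-SVP in the gas phase that comes to 11.9 kcal/mol. For this entry, set against B3LYP-D3(BJ)/def2-SVP, ωB97X-D/def2-SVP//B3LYP-D3(BJ)/def2-SVP raises the barrier, counted from the separated molecules, by 3.3 kcal/mol, both in electronic energy in the gas phase. Its partner shows a barrier in electronic energy above the separated molecules at ωB97X-D/def2-TZVP//B3LYP-D3(BJ)/def2-SVP in the gas phase that comes to 15.7 kcal/mol. In this case, set against B3LYP-D3(BJ)/def2-SVP, ωB97X-D/def2-TZVP//B3LYP-D3(BJ)/def2-SVP raises the barrier, counted from the separated molecules, by 7.1 kcal/mol, both in electronic energy in the gas phase.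

The remaining level has a single entry, a barrier in electronic energy above the separated molecules at M06-2X/def2-TZVP//B3LYP-D3(BJ)/def2-SVP in the gas phase that comes to 14.0 kcal/mol. Alongside it stands a reaction energy of -23.6 kcal/mol in electronic energy between the separate, relaxed molecules of the two sides at M06-2X/def2-TZVP//B3LYP-D3(BJ)/def2-SVP in the gas phase. For the barrier, set against B3LYP-D3(BJ)/def2-SVP, M06-2X/def2-TZVP//B3LYP-D3(BJ)/def2-SVP raises the barrier, counted from the separated molecules, by 5.4 kcal/mol, both in electronic energy in the gas phase.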